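Let us write the step on the board and name its bonds: `CC/[N:3]=[C:8](\C)[CH-:4][N+:7]#[C:9]c1cccc([N+](=O)[O-])c1>>CC[n:3]1[c:8](C)[cH:4][n:7][c:9]1-c1cccc([N+](=O)[O-])c1`. The new bond is C9-N3, which closes the chain from N3 back to C9, and nothing is drawn as broken outright. Around that bond the drawing rearranges. C8-N3 drops to a single bond, C4-C8 rises to a double bond, and C9-N7 goes from triple to double as drawn. The ethyl group stays on N3, the methyl group on C8 and the nitrophenyl ring on C9. The product carries a five-membered ring. As drawn, from left to right, this step is a ring closure of a C-imidoyl nitrile ylide to an imidazole.

We want to quote a barrier for this, and one saddle point can carry several correct numbers. From where do we count? With which method do we evaluate the energy? In which medium? What does each choice do to the figure on the board?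

Let us fix a home base. What follows is electronic energy at ωB97M-V/def2-TZVP on geometries from B3LYP-D3(BJ)/def2-SVP in the gas phase, with each barrier counted from the reactant at its lowest located minimum, wherever nothing else is named. For this saddle point we write down a barrier that comes to 2.7 kcal/mol in electronic energy above the reactant at its lowest located minimum at ωB97M-V/def2-TZVP//B3LYP-D3(BJ)/def2-SVP in the gas phase.

One molecule enters here, so the question of separated partners falls away. The path offers a starting point of its own, the minimum at its reactant end. The same saddle point then carries a barrier that comes to 2.1 kcal/mol in electronic energy above the minimum at the reactant end of the path at ωB97M-V/def2-TZVP//B3LYP-D3(BJ)/def2-SVP in the gas phase.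

Now we leave the structures alone and change the method. Level after level on the same structures (the saddle point and the minima on both sides, from B3LYP-D3(BJ)/def2-SVP), the barrier in electronic energy above the reactant at its lowest located minimum in the gas phase reads 2.0 kcal/mol at B3LYP-D3(BJ)/def2-SVP, 1.9 kcal/mol at B3LYP-D3(BJ)/6-31G(d), 2.3 kcal/mol at M06-2X/6-31G(d), 2.2 kcal/mol at M06-2X/def2-TZVP and 2.7 kcal/mol at ωB97M-V/def2-TZVP. Next we take the entries one at a time, each beside the method that produced the geometries. Set against B3LYP-D3(BJ)/def2-SVP, B3LYP-D3(BJ)/6-31G(d)//B3LYP-D3(BJ)/def2-SVP moves the barrier, counted from the reactant at its lowest located minimum, by 0.1 kcal/mol: the two values count as about the same; both barriers are in electronic energy in the gas phase. Then, set against B3LYP-D3(BJ)/def2-SVP, M06-2X/6-31G(d)//B3LYP-D3(BJ)/def2-SVP moves the barrier, counted from the reactant at its lowest located minimum, by 0.3 kcal/mol: the two values count as about the same; both barriers are in electronic energy in the gas phase. The third entry goes on the board as well: set against B3LYP-D3(BJ)/def2-SVP, M06-2X/def2-TZVP//B3LYP-D3(BJ)/def2-SVP moves the barrier, counted from the reactant at its lowest located minimum, by 0.2 kcal/mol: the two values count as about the same; both barriers are in electronic energy in the gas phase.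

Last we change the surroundings, with two solvents and two continuum models for each. At B3LYP-D3(BJ)/def2-SVP, in electronic energy, a conductor-like polarizable continuum model of acetonitrile in place of the gas phase moves the barrier, counted from the reactant at its lowest located minimum, by 0.7 kcal/mol: the two values count as about the same. Then, at B3LYP-D3(BJ)/def2-SVP, in electronic energy, the SMD (solvation model based on density) continuum model of acetonitrile in place of the gas phase moves the barrier, counted from the reactant at its lowest located minimum, by 0.9 kcal/mol: the two values count as about the same. Now the other solvent. At B3LYP-D3(BJ)/def2-SVP, in electronic energy, a conductor-like polarizable continuum model of toluene in place of the gas phase moves the barrier, counted from the reactant at its lowest located minimum, by 0.3 kcal/mol: the two values count as about the same. Then, at B3LYP-D3(BJ)/def2-SVP, in electronic energy, the SMD (solvation model based on density) continuum model of toluene in place of the gas phase moves the barrier, counted from the reactant at its lowest located minimum, by 0.5 kcal/mol: the two values count as about the same.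

Where does the step lead? The step has a reaction energy that comes to -61.8 kcal/mol in electronic energy between the minima at the two ends of the path at B3LYP-D3(BJ)/def2-SVP in the gas phase. The step shows a reaction energy that comes to -68.2 kcal/mol in electronic energy between the minima at the two ends of the path at ωB97M-V/def2-TZVP//B3LYP-D3(BJ)/def2-SVP in the gas phase.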